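Which groups sit on the reacting atoms? The reaction as drawn is `O(c1c([CH:3]=[O:5])c(nn1-c1ccccc1)C)c1c(Cl)cccc1Cl.[C:6]1SC(=C(N1C)C)C.CO>>c1(cccc(Cl)c1Oc1c(c(nn1-c1ccccc1)C)[C@@H:3]([c:6]1sc(C)c(C)[n+]1C)[O-:5])Cl.CO`. C3 is the aldehyde carbon: it carries one hydrogen and O5, and it hangs on a carbon of the pyrazole ring whose two ring neighbours bear a methyl group and the dichlorophenoxy group. C6 is the carbene carbon of the trimethylthiazolylidene, set between the ring sulfur and the N-methyl nitrogen. Methanol stands on both sides of the arrow. The step is an addition of an N-heterocyclic carbene to an aldehyde, with methanol beside the oxygen.

What has to change? The bond C3-C6 forms, and C3-O5 becomes a single bond. In the product O5 carries the negative charge and the ring nitrogen the positive one.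

How hard should that be? From the structures alone, the forecaster reasoned that a strongly nucleophilic carbene of fairly high energy would ease the addition. The forecaster reasoned that charge separation would be costly in the gas phase, with nothing there to screen the alkoxide and the cationic ring. The pyrazole was expected to donate into the carbonyl, which should leave the aldehyde less electrophilic than a simple benzaldehyde. The loss of conjugation at a pyramidalising C3 should add further cost. The forecaster reasoned that the methanol could offset some of this through a weak contact to O5, and that the chlorinated aryloxy group would give some compensation too. The forecaster reasoned that a product weakly stabilised in the gas phase would put the transition state fairly late, so the forming bond should be well developed but clearly stretched.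

How far apart are C3 and C6 at the saddle point? The optimised structure has a C3-C6 separation of 2.09 Å in the transition state, set against C3-C6 measuring 1.53 Å at the end of the path. The blind forecast of 2.02 Å for C3-C6 at the transition state is 0.07 Å shorter than the calculated value.

What bonding do these atoms share at that point? Wiberg bond orders come from GFN2-xTB. The computation gives a C3-C6 bond order of 0.34 at the saddle point and a C3-O5 bond order of 1.56.

How high is the climb? Gas-phase electronic energy is meant, measured from the starting minimum; in that minimum the molecules lie together as a single complex. Behind geometries and energies stands a neural network potential, OrbMol v2. The potential aims to copy ωB97M-V with def2-TZVPD. Every electronic energy carries a correction from a small network trained on like steps at the potential's target DFT level. The addition has a barrier of 8.9 kcal/mol. The blind guess of 10.0 kcal/mol for the barrier lies 1.1 kcal/mol over the calculated value. The start is one located arrangement of the partners, in one conformer, which need not be the lowest.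

One question remains: where does the step finish? For the whole step the calculation yields a reaction energy of -2.2 kcal/mol, between the minima at either end, the products lying together as one complex. A hydrogen bond that is not drawn joins a hydroxyl hydrogen of the methanol to O5 at all three points.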